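Start with what sits at the reacting ends of the two molecules in `N#CC[N:3]=[N+:8]=[N-:4].c1cncc([C:6]#[CH:7])c1>>N#CC[n:3]1[n:8][n:4][c:6](-c2cccnc2)[cH:7]1`: the azide carries a cyanomethyl group on N3, and the alkyne carries a pyridine ring on C6 and a plain hydrogen on C7.

As drawn, from left to right, this step is a 1,3-dipolar cycloaddition of an azide to an alkyne.

The azide, `N#CC[N:3]=[N+:8]=[N-:4]`, is a short chain of three nitrogens, N3, N8 and N4, with N3 joined to a methylene carbon. That methylene carbon is the one atom between N3 and the cyano group. As drawn, N3 is doubly bonded to N8 and N8 is doubly bonded to N4. N8 carries the positive formal charge and N4 the negative one. The alkyne, `[CH:7]#[C:6]c1cccnc1`, is a terminal one: C7 is the end carbon, and C6 is triple bonded to it. C6 is attached directly to the pyridine ring, at a ring carbon separated from the ring nitrogen by one further carbon. The cyano group and the pyridine ring are drawn the same on both sides of the arrow.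

Two bonds form in this step. N3-C7 joins the substituted end nitrogen of the azide to the alkyne carbon that holds the hydrogen, and N4-C6 joins the unsubstituted end nitrogen to the alkyne carbon that holds the pyridine ring. N8-N4, drawn double in the azide, and C7-C6, drawn triple in the alkyne, stand as ring bonds in the product. The product, `N#CC[n:3]1[cH:7][c:6](-c2cccnc2)[n:4][n:8]1`, has a new five-membered triazole ring made up of N3, N8, N4, C6 and C7. N8 and N4 bear no substituent, the drawn charges of the azide are gone, and N3 bears the cyanomethyl group, C6 the pyridine ring and C7 its hydrogen.

Gas phase, electronic energies, barriers from the separated molecules; the geometries come from B3LYP-D3(BJ)/def2-SVP. 13.9 kcal/mol at B3LYP-D3(BJ)/def2-SVP, 17.5 kcal/mol at B3LYP-D3(BJ)/def2-TZVP: this step's barrier moves by +3.6 kcal/mol between the two. That move has a median of +3.6 kcal/mol in its class (131 steps computed alike) and runs from +3.0 kcal/mol to +4.9 kcal/mol in eight of ten: this step lies inside that span. Add the class's median to a barrier at B3LYP-D3(BJ)/def2-SVP: in eight of ten or more of these steps the sum lay within 1.3 kcal/mol of the barrier at B3LYP-D3(BJ)/def2-TZVP; on a next step of the class allow for as much. For this step the sum is 17.5 kcal/mol and the barrier at B3LYP-D3(BJ)/def2-TZVP 17.5 kcal/mol: 0.0 kcal/mol apart, within the allowance; without the median added the miss is 3.6 kcal/mol; this step is one of the 131 steps counted.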